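What could the forecaster see? It saw the structures, the bonds that change, the level and the medium. What could it not see? It saw no number from the calculation. I begin with the same drawing: `Fc1nc(ccc1)N1CC(NC(=O)c2ccc3c(c(c(C)n[n:3]3)C)c2)C1.C[CH2:1][Br:9]>>N(C(=O)c1ccc2[n+:3](nc(c(C)c2c1)C)[CH2:1]C)C1CN(c2nc(F)ccc2)C1.[Br-:9]`. As drawn, the step is an SN2 attack on an alkyl halide by a pyridine-type ring nitrogen. I read the drawing carefully. N3 is a ring nitrogen of the substrate, bonded to the other ring nitrogen. C1 is the methylene carbon of the bromoethane, and it carries the bromine and a methyl group. Two bonds change: N3-C1 forms and C1-Br9 breaks. Two neutral molecules stand on the left. A cation and bromide stand on the right.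

Now I retrace the forecaster's thinking. The forecaster pictured N3 attacking C1 from the back. It reasoned that two neutral partners turning into a cation and an anion would make a steep climb. The forecaster concluded that the transition state would be late. The forecaster thought N3 would be a weak nucleophile because the neighbouring ring nitrogen would draw density away. It argued that the methyl group on C1 would make the displacement harder than at a methyl carbon. It reasoned that the large ring system could spread the positive charge. The forecaster judged that a weak carbon-bromine bond would make bromide a good leaving group. From these points the forecaster inferred a single figure for the free energy barrier. It expected C1-Br9 to be stretched well beyond its normal length. The forecaster thought the forming N3-C1 would be fairly short.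

I leave the forecast here and open the calculation. A neural network potential named OrbMol v2 gave both energies and geometries. The scale is gas-phase free energy (298 K and 1 atm, Grimme's treatment of low modes), from the complex of both partners, if nothing else is said.

I keep the two changing bonds apart. I take the breaking bond, and the optimised structures give a C1-Br9 distance of 1.96 Å at the path's start. Next comes C1-Br9 measuring 2.57 Å at the saddle. The forecast of 2.50 Å for C1-Br9 was 0.07 Å too short.

Now I turn to the forming bond. For this one I read N3-C1 measuring 1.96 Å in the transition state. The forecast of 1.98 Å for N3-C1 turned out 0.02 Å too long. On the other side of the step there is N3-C1 measuring 1.48 Å in the path's last minimum.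

Lengths alone are not enough for me, so I want a second measure of each bond. GFN2-xTB gave charges and Wiberg bond orders. On that scale I read N3-C1 with a bond order of 0.41 at the transition state beside C1-Br9 with a bond order of 0.40. One more geometric question remains, the line through the three reacting atoms. The computation yields an angle N3-C1-Br9 of 157° in the transition structure.

That leaves the energy, and I commit to it last. The step faces a 32.8 kcal/mol barrier. The blind guess of 29.0 kcal/mol for the barrier was 3.8 kcal/mol too low. The path started from one initial conformer. The potential mimics ωB97M-V/def2-TZVPD.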